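Reading the groups straight off the drawing, `O=[C:3]1[CH2:1][CH:4]=[C:5]1c1ccoc1>>O=[C:3]=[C:5](c1ccoc1)[CH:4]=[CH2:1]` has C3 carrying the carbonyl oxygen, C5 carrying a furan ring, C4 carrying one hydrogen and C1 carrying two. The furan is attached through a ring carbon that is not bonded to the furan oxygen.

As drawn, from left to right, this step is an electrocyclic ring opening of a cyclobutenone to a vinylketene.

The four-membered ring of the reactant is all carbon and runs C3, C1, C4, C5, then back to C3. C3 is the carbonyl carbon, with single bonds to its two ring neighbours, the methylene carbon C1 and the substituted alkene carbon C5. The ring's carbon-carbon double bond is C5-C4, so C5 is an alkene carbon joined directly to the carbonyl carbon, and it also bears the furan. C4 links that double bond to the methylene carbon. All the bond changes lie among these four ring carbons. The furan stays outside them, and no hydrogen moves from one carbon to another.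

C3-C1 breaks, and this opens the ring. C3-C5 rises to a double bond. C4-C1 rises to a double bond. C5-C4 drops to a single bond.

The product is an open chain with a ketene unit and a terminal vinyl group. C3 now has two double bonds, one to oxygen and one to C5. C5 bears the furan and C4, and C1 is a terminal methylene carbon doubly bonded to C4.

Counted from the reactant at its lowest located minimum: electronic energies, gas phase, geometries from B3LYP-D3(BJ)/def2-SVP throughout.

Between B3LYP-D3(BJ)/def2-SVP and ωB97M-V/def2-TZVP this step's barrier moves by +2.6 kcal/mol: from 27.6 kcal/mol to 30.2 kcal/mol.

Its class, 578 steps computed alike, has a median of +3.4 kcal/mol for that change, with eight of ten from +2.4 kcal/mol to +4.4 kcal/mol: this step lies inside that span.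

In eight of ten or more of these steps the class's median, added to the barrier at B3LYP-D3(BJ)/def2-SVP, gave the barrier at ωB97M-V/def2-TZVP to within 1.0 kcal/mol: on a next step of the class computed alike allow for that much.

On this step itself 27.6 kcal/mol with the median added gives 31.0 kcal/mol, 0.8 kcal/mol from the 30.2 kcal/mol at ωB97M-V/def2-TZVP: within that allowance.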